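I start with the drawing: `CC/[CH:5]=[N+:3](/C)[O-:6].C/[CH:7]=[CH:1]/C(F)(F)F>>CC[C@H:5]1[N:3](C)[O:6][C@@H:1](C(F)(F)F)[C@@H:7]1C`. C5 carries an ethyl group. N3 carries a methyl group and is bonded to O6, which bears the negative charge. C7 carries a methyl group. C1 carries the trifluoromethyl group. As drawn, from left to right, this step is a 1,3-dipolar cycloaddition of a nitrone to an alkene. Two bonds form, C5-C7 and O6-C1, and a ring of five atoms closes.

What should I make of those groups? The forecaster reasoned that the trifluoromethyl group would lower the empty orbital of the alkene. It expected donation from the nitrone oxygen into the alkene to lead. The forecaster thought that the methyl group on C7 would push against that polarization. The forecaster expected the substituents on C5 and C7 to raise the barrier above that of a terminal alkene. The forecaster reasoned that the ring closure should be strongly exothermic. It expected the three adjacent stereocentres and the trifluoromethyl group to temper that release of energy.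

How high is the climb? I fix the convention now. Here the level is ωB97M-V/def2-TZVP//B3LYP-D3(BJ)/def2-SVP in the gas phase, energies are told in electronic energy and a barrier is measured from the separated molecules, save where something else is named. The climb comes to a barrier of 15.7 kcal/mol above the separated molecules, in electronic energy at ωB97M-V/def2-TZVP//B3LYP-D3(BJ)/def2-SVP in the gas phase. The blind forecast of 16.0 kcal/mol for the barrier in electronic energy above the separated molecules at ωB97M-V/def2-TZVP//B3LYP-D3(BJ)/def2-SVP in the gas phase proved 0.3 kcal/mol too high, which counts as a hit.

I move on to the other kinds of energy. Zero-point energy is the vibrational energy that a molecule keeps even at absolute zero. I put it in and reach a barrier of 17.1 kcal/mol above the separated molecules, in electronic energy with zero-point energy at ωB97M-V/def2-TZVP//B3LYP-D3(BJ)/def2-SVP in the gas phase. Enthalpy is next, with a barrier of 16.4 kcal/mol above the separated molecules, in enthalpy at ωB97M-V/def2-TZVP//B3LYP-D3(BJ)/def2-SVP in the gas phase. Free energy comes then, and the calculation arrives at a barrier of 30.8 kcal/mol above the separated molecules, in free energy (harmonic, 1 atm) at ωB97M-V/def2-TZVP//B3LYP-D3(BJ)/def2-SVP in the gas phase. I treat the low modes after Grimme and land on a barrier of 31.2 kcal/mol above the separated molecules, in free energy (low modes after Grimme, 1 atm) at ωB97M-V/def2-TZVP//B3LYP-D3(BJ)/def2-SVP in the gas phase. Now the standard state. Harmonic modes there give a barrier of 28.9 kcal/mol above the separated molecules, in free energy (harmonic, 1 M) at ωB97M-V/def2-TZVP//B3LYP-D3(BJ)/def2-SVP in the gas phase. The low modes after Grimme on that same state give a barrier of 29.3 kcal/mol above the separated molecules, in free energy (low modes after Grimme, 1 M) at ωB97M-V/def2-TZVP//B3LYP-D3(BJ)/def2-SVP in the gas phase.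

I keep the geometries and change the level. On the geometries optimised at B3LYP-D3(BJ)/def2-SVP, the saddle point's and those of the minima on both sides, the barrier in electronic energy above the separated molecules in the gas phase comes to 9.3 kcal/mol at B3LYP-D3(BJ)/def2-SVP, 18.3 kcal/mol at B3LYP/6-31G(d), 16.1 kcal/mol at B3LYP-D3(BJ)/def2-TZVP, 8.2 kcal/mol at PBE0-D3(BJ)/def2-SVP and 15.7 kcal/mol at ωB97M-V/def2-TZVP. I take the comparisons one at a time, each against the level of the geometry. In electronic energy in the gas phase, the change from B3LYP-D3(BJ)/def2-SVP to B3LYP/6-31G(d)//B3LYP-D3(BJ)/def2-SVP raises the barrier, counted from the separated molecules, by 9.0 kcal/mol. Next comparison. In electronic energy in the gas phase, the change from B3LYP-D3(BJ)/def2-SVP to B3LYP-D3(BJ)/def2-TZVP//B3LYP-D3(BJ)/def2-SVP raises the barrier, counted from the separated molecules, by 6.8 kcal/mol. One remains. In electronic energy in the gas phase, the change from B3LYP-D3(BJ)/def2-SVP to PBE0-D3(BJ)/def2-SVP//B3LYP-D3(BJ)/def2-SVP lowers the barrier, counted from the separated molecules, by 1.1 kcal/mol.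

Where does the step lead? The path closes on a -28.2 kcal/mol reaction energy between the minima at the two ends of the path, in electronic energy at ωB97M-V/def2-TZVP//B3LYP-D3(BJ)/def2-SVP in the gas phase. The geometry's own level has a -22.2 kcal/mol reaction energy between the minima at the two ends of the path, in electronic energy at B3LYP-D3(BJ)/def2-SVP in the gas phase. I also note a -31.3 kcal/mol reaction energy between the separate, relaxed molecules of the two sides, in electronic energy at ωB97M-V/def2-TZVP//B3LYP-D3(BJ)/def2-SVP in the gas phase. The blind forecast of -30.0 kcal/mol for the reaction energy in electronic energy between the separate, relaxed molecules of the two sides at ωB97M-V/def2-TZVP//B3LYP-D3(BJ)/def2-SVP in the gas phase proved 1.3 kcal/mol too high, which counts as a hit.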